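`Cl[c:5]1o[cH:9][cH:7][cH:8]1.CO/[CH:1]=[CH:6]/C#N`

Two carbon-carbon bonds have to be made in this step: C5-C6 forms and C9-C1 forms, and as drawn no bond breaks. The partners are the chlorofuran `Cl[c:5]1o[cH:9][cH:7][cH:8]1` and the alkene `CO/[CH:1]=[CH:6]/C#N`. C5 carries the chlorine atom and C9 is the other carbon next to the ring oxygen; C1 bears the methoxy group and C6 the cyano group. Within the furan, C5-C8 drops to a single bond, C7-C9 drops to a single bond, and C8-C7 rises to a double bond. In the alkene, C6-C1 drops to a single bond. The product `CO[C@H:1]1[C@@H:9]2[CH:7]=[CH:8][C@@:5](Cl)(O2)[C@@H:6]1C#N` is bicyclic, with the oxygen atom bridging C5 and C9. At the saddle point the reacting atoms form a ring of six atoms, and the approach is endo.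

The saddle point and the minima on both sides were optimised at B3LYP-D3(BJ)/def2-SVP in the gas phase; every further level enters as a single point on those structures. Two questions are open. How high is the barrier at each level? How far does each further level stand from the geometry's own?

On conventions, what follows is electronic energy at B3LYP-D3(BJ)/def2-SVP in the gas phase wherever nothing else is named, with each barrier counted from the separated molecules. For the climb to the saddle point, the barrier in electronic energy above the separated molecules in the gas phase, always with the saddle point and the minima on both sides as optimised at B3LYP-D3(BJ)/def2-SVP, comes to 23.1 kcal/mol at B3LYP-D3(BJ)/def2-SVP, 27.4 kcal/mol at M06-2X/def2-TZVP and 23.0 kcal/mol at PBE0-D3(BJ)/def2-TZVP.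

The reaction energies form a separate matter. The geometry's own level yields a reaction energy of -3.6 kcal/mol in electronic energy between the separate, relaxed molecules of the two sides at B3LYP-D3(BJ)/def2-SVP in the gas phase. The next single point returns a reaction energy of -5.5 kcal/mol in electronic energy between the separate, relaxed molecules of the two sides at M06-2X/def2-TZVP//B3LYP-D3(BJ)/def2-SVP in the gas phase. The remaining one has a reaction energy of -9.0 kcal/mol in electronic energy between the separate, relaxed molecules of the two sides at PBE0-D3(BJ)/def2-TZVP//B3LYP-D3(BJ)/def2-SVP in the gas phase.

There remain the shifts of the barrier against the geometry's own level, taken in the same order. For the former of the two single points, in electronic energy in the gas phase, the change from B3LYP-D3(BJ)/def2-SVP to M06-2X/def2-TZVP//B3LYP-D3(BJ)/def2-SVP raises the barrier, counted from the separated molecules, by 4.4 kcal/mol. For the latter, in electronic energy in the gas phase, the change from B3LYP-D3(BJ)/def2-SVP to PBE0-D3(BJ)/def2-TZVP//B3LYP-D3(BJ)/def2-SVP moves the barrier, counted from the separated molecules, by 0.1 kcal/mol, which counts as about the same.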